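The bonds to make in `CC/[CH:7]=[N+:6](/C)[CH2-:9].C[C:3]#[C:5]Br>>CC[C@H:7]1[N:6](C)[CH2:9][C:5](Br)=[C:3]1C` are C7-C3 and C9-C5, and nothing is cut away from either partner. As drawn, from left to right, this step is a 1,3-dipolar cycloaddition of an azomethine ylide to an alkyne. The ylide `[CH2-:9]/[N+:6](C)=[CH:7]\CC` is a three-atom unit with C7, N6 and C9 in a row. C7 carries an ethyl group and one hydrogen and is drawn double-bonded to N6. N6 carries a methyl group and the formal positive charge. C9 is a methylene end with the formal negative charge, singly bonded to N6. The alkyne `C[C:3]#[C:5]Br` has its triple bond between C3 and C5, with a methyl group on C3 and a bromine on C5. The product `CC[C@@H:7]1[C:3](C)=[C:5](Br)[CH2:9][N:6]1C` is a neutral five-membered ring with one nitrogen. In it, C7-C3 joins the ethyl-bearing carbon to the methyl-bearing alkene carbon, and C9-C5 joins the methylene to the bromine-bearing alkene carbon. C7-N6 drops to a single bond, and C3-C5 drops to a double bond. Both formal charges are gone. C7 now has four different substituents and is drawn with one defined configuration. The energies are electronic, in the gas phase; each reaction energy is taken between the separate, relaxed molecules of the two sides; only the level of the energy changes: the geometries are those of B3LYP-D3(BJ)/def2-SVP. The reaction energy of this step is -91.4 kcal/mol at B3LYP-D3(BJ)/def2-SVP, -93.2 kcal/mol at ωB97M-V/def2-TZVP: the reaction energy shifts by -1.8 kcal/mol. Over 482 counted steps of this class, the shift has its median at -3.8 kcal/mol; -5.5 kcal/mol to -1.4 kcal/mol holds eight of ten; this step is among those counted and lies inside that span. For a further step in this class, its reaction energy at B3LYP-D3(BJ)/def2-SVP less 3.8 kcal/mol stands for the one at ωB97M-V/def2-TZVP, allowing 2.4 kcal/mol (how far the span above reaches from its median); such a margin covers the move from one level to the other and says nothing of the error left at the second. This step by the rule: -91.4 kcal/mol less 3.8 kcal/mol comes to -95.2 kcal/mol; the calculation at ωB97M-V/def2-TZVP has -93.2 kcal/mol; 2.0 kcal/mol apart, inside the margin.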